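The starting point of this case is `C/[N:8]=[C:5](\c1c(F)c(F)c(F)c(F)c1F)[O:1][C:3](C)=O`. N8 carries a methyl group and is double-bonded to C5. C5 bears a pentafluorophenyl ring, which has fluorine at all five open positions, and it also bears O1. O1 is bonded to C3, the carbonyl carbon of an acetyl group, and C3 carries a methyl group and its own carbonyl oxygen. N8 and C3 are linked through C5 and O1.

The step as drawn is `C/[N:8]=[C:5](\c1c(F)c(F)c(F)c(F)c1F)[O:1][C:3](C)=O>>C[N:8]([C:5](c1c(F)c(F)c(F)c(F)c1F)=[O:1])[C:3](C)=O`.

The step drawn here, read from left to right, is a Mumm rearrangement.

Reading the two sides against each other, N8-C3 forms and O1-C3 breaks. C5-O1 rises to a double bond, and C5-N8 drops to a single bond. On the right-hand side N8 has three carbon neighbours: its methyl group, C5 and C3.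

The saddle point and the minima on both sides were optimised at B3LYP-D3(BJ)/def2-SVP, and the two other levels discussed here are single points on those geometries. This leaves three open questions. How high is the barrier for this acetyl transfer? What is the reaction energy? How far do these values differ from level to level?

Energies are given in electronic energy at B3LYP-D3(BJ)/def2-SVP in the gas phase, unless something else is named, and a barrier is counted from the reactant at its lowest located minimum.

For the passage of C3 from O1 to N8, the calculation gives a 20.2 kcal/mol barrier in electronic energy above the reactant at its lowest located minimum at B3LYP-D3(BJ)/def2-SVP in the gas phase. For the two sides of the step, it has a reaction energy of -16.8 kcal/mol in electronic energy between the separate, relaxed molecules of the two sides at B3LYP-D3(BJ)/def2-SVP in the gas phase.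

Now the two single-point levels, B3LYP/6-31G(d) and then PBE0-D3(BJ)/def2-TZVP. The first of them yields a 19.9 kcal/mol barrier in electronic energy above the reactant at its lowest located minimum at B3LYP/6-31G(d)//B3LYP-D3(BJ)/def2-SVP in the gas phase. Its value for the two sides is a reaction energy of -14.4 kcal/mol in electronic energy between the separate, relaxed molecules of the two sides at B3LYP/6-31G(d)//B3LYP-D3(BJ)/def2-SVP in the gas phase. How does this barrier stand against that of the optimisation level? Going from B3LYP-D3(BJ)/def2-SVP to B3LYP/6-31G(d)//B3LYP-D3(BJ)/def2-SVP, in electronic energy in the gas phase, moves the barrier, counted from the reactant at its lowest located minimum, by 0.3 kcal/mol, which counts as about the same.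

The remaining level yields a 19.7 kcal/mol barrier in electronic energy above the reactant at its lowest located minimum at PBE0-D3(BJ)/def2-TZVP//B3LYP-D3(BJ)/def2-SVP in the gas phase. For the two sides it has a reaction energy of -15.3 kcal/mol in electronic energy between the separate, relaxed molecules of the two sides at PBE0-D3(BJ)/def2-TZVP//B3LYP-D3(BJ)/def2-SVP in the gas phase. The same question applies to this barrier: going from B3LYP-D3(BJ)/def2-SVP to PBE0-D3(BJ)/def2-TZVP//B3LYP-D3(BJ)/def2-SVP, in electronic energy in the gas phase, moves the barrier, counted from the reactant at its lowest located minimum, by 0.5 kcal/mol, which counts as about the same.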